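Student: Which bonds change in this step, and how high is its barrier?

Tutor: Read the groups on the reacting atoms off the drawing: `C/[N:6]=[CH:1]/[O:4][C:8](=O)c1ccccc1Cl>>C[N:6]([CH:1]=[O:4])[C:8](=O)c1ccccc1Cl`. The step drawn here, read from left to right, is a Mumm rearrangement. The reactant is a single molecule. N6 bears a methyl group and stands double-bonded to C1. C1 bears one hydrogen and O4. O4 joins C1 to C8, and C8 is a carbonyl carbon attached to a benzene ring. That ring carries chlorine on the carbon next to the one bonded to C8. At C8 the partner changes: N6-C8 forms and O4-C8 breaks, in the same step. At C1, the bond C1-N6 drops to a single bond and C1-O4 rises to a double bond. The new bond makes N6 the nitrogen of an amide carrying the chlorinated benzoyl group, and C1 now bears O4 as a carbonyl oxygen, so a formyl group stands on N6.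

Measured from the reactant at its lowest located minimum, the two barriers share one level, B3LYP-D3(BJ)/def2-SVP in the gas phase, which also gave geometries and harmonic frequencies; in this class one molecule passes through the saddle point. No vibration is ever at rest; what all of them keep at absolute zero is the zero-point energy, and its change enters the barrier. On this step a correction of -1.0 kcal/mol links the electronic barrier, 22.1 kcal/mol, to the barrier with zero-point energy, 21.1 kcal/mol. Four in five of 155 counted steps of the class show a correction from -1.1 kcal/mol to -0.6 kcal/mol, median -0.8 kcal/mol; this step's correction lies inside that range. A margin of 0.3 kcal/mol around the electronic barrier less 0.8 kcal/mol took in at least four in five of these steps: keep it for a further step. On this step the rule predicts 21.3 kcal/mol, the calculation finds 21.1 kcal/mol, 0.2 kcal/mol away, inside the margin.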